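The forecaster thought at once of a six-membered cyclic reorganisation of an allyl vinyl ether, running without any charged species. The structures themselves are quickly read. In `CCO/[CH:5]=[CH:2]\[CH2:9][O:1][CH:8]=[CH2:7]` the oxygen O1 links the allylic methylene C9 to the vinyl carbon C8, and the ethoxy group stands on C5, at the other end of the allyl unit. In `CCO[C@@H:5]([CH2:7][CH:8]=[O:1])[CH:2]=[CH2:9]` the carbon C5 carries both the ethoxy group and the chain that ends in the aldehyde. One bond, C7-C5, forms, and one bond, O1-C9, breaks. C8-O1 rises to a double bond and C9-C2 rises to a double bond. C7-C8 drops to a single bond and C2-C5 drops to a single bond. The six reacting atoms close a ring at the transition state, and its shape is a chair.

The forecaster reasoned that the ethoxy group on the carbon receiving the new bond could stabilise positive character there while the oxygen departs with partial negative charge. It reasoned that this help should open the transition state toward a dissociative form, and that the breaking bond would be further along than the forming one. The forming contact was therefore expected to be long, and the breaking bond was expected to be stretched clearly beyond its resting length. The forecaster assumed that the ethoxy group on the cis alkene would have to take a pseudoaxial place in the chair, and that the cost of this would cancel part of the electronic help. The barrier was thus expected to lie near that of an unsubstituted parent, perhaps slightly under it. As to position, the forecaster judged that the old and new bonds would each be about midway in their change, and it concluded that the saddle point would be central.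

The geometry comes before the energy. The bond to be broken starts with O1-C9 at 1.43 Å at the reactant end of the path. The optimised saddle point has O1-C9 at 2.04 Å at the transition state. On this distance, the forecast of 1.92 Å for O1-C9 was 0.12 Å too short, which counts as a hit. The other end of the ring is the contact between the two carbon termini, and there the same structure shows C7-C5 at 2.45 Å. The forecast of 2.30 Å for C7-C5 was 0.15 Å too short, which counts as a hit. When the rearrangement is complete, the calculation finds C7-C5 at 1.54 Å at the product end of the path.

How far has each bond come at the saddle point? A convention is needed for the answer: by bond order is meant the Wiberg bond order in the IAO basis, by charge the IAO charge, at B3LYP-D3(BJ)/def2-SVP. Counted in this way, O1-C9 has made 63% of its change in bond order at the transition state, whereas C7-C5 has made 27% of its change in bond order. Set against the guess that each would be about midway, O1-C9 is further along and C7-C5 is less far along. For the pair, on average the two forming and breaking bonds stand at 45% of their change in bond order. Concerning the place of the saddle point on the path, the blind forecast that the transition state would be central holds: the saddle point is central.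

What remains is the height of the climb, and for it another convention applies: unless something else is named, an energy here is a free energy (harmonic, 1 M) at ωB97M-V/def2-TZVP on geometries from B3LYP-D3(BJ)/def2-SVP in the gas phase, and a barrier is counted from the minimum at the reactant end of the path. The products are reached with a -14.0 kcal/mol reaction energy in free energy (harmonic, 1 M) between the minima at the two ends of the path at ωB97M-V/def2-TZVP//B3LYP-D3(BJ)/def2-SVP in the gas phase. Passing through the chair costs a barrier in free energy (harmonic, 1 M) above the minimum at the reactant end of the path at ωB97M-V/def2-TZVP//B3LYP-D3(BJ)/def2-SVP in the gas phase that comes to 31.6 kcal/mol. Set against this value, the blind forecast of 28.5 kcal/mol for the barrier in free energy (harmonic, 1 M) above the minimum at the reactant end of the path at ωB97M-V/def2-TZVP//B3LYP-D3(BJ)/def2-SVP in the gas phase was 3.1 kcal/mol too low.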